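Put yourself where the forecaster stood. The forecaster saw the structures, the bonds that change, the level, the medium and the question asked, and it saw no number of the calculation. You start from the same place, so read the drawing with care: `C/[N:7]=[CH:9]/[C:5](Br)=[CH:6]\[O:4][C:1](C)=O>>C[N:7](/[CH:9]=[C:5](/Br)[CH:6]=[O:4])[C:1](C)=O`.

The step drawn here, read from left to right, is a 1,5-shift of an acyl group from oxygen to nitrogen.

What do you see on the left? An acetyl group sits on O4, and O4 sits on C6. C6 is double-bonded to C5, which carries the bromine. C5 is joined to C9, and C9 is double-bonded to N7, which carries a methyl group. And on the right? N7 now carries the acetyl carbon C1, O4 is a carbonyl oxygen on C6, and C9 and C5 share the double bond.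

Which bonds have to change? N7-C1 forms and O4-C1 breaks. Along the chain, C9-C5 rises to a double bond, C6-O4 rises to a double bond, N7-C9 drops to a single bond and C5-C6 drops to a single bond.

What did the forecaster make of this? The forecaster pictured the lone pair on N7 attacking C1 as O4-C1 lengthened. It thought C1 would be bound partly to both N7 and O4 at the transition state. The forecaster reasoned that the imine nitrogen should be a weak nucleophile and that the ester carbonyl should not be strongly activated. The bromine on C5 was thought to make the nitrogen slightly less basic, and that should raise the barrier a little. The forecaster argued that the approach of N7 to C1 should add no great cost, and it concluded that the weak nucleophile would set the height of the barrier. At the saddle point both bonds should be clearly partial, with the forming N7-C1 longer than the breaking O4-C1. The forecaster concluded that the transition state would be central.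

Now turn to the calculation, and to its convention for energies: what follows is electronic energy at ωB97M-V/def2-TZVP on geometries from B3LYP-D3(BJ)/def2-SVP in the gas phase wherever nothing else is named, with each barrier counted from the reactant at its lowest located minimum. How do the two ends of the step compare? The calculation returns a reaction energy in electronic energy between the separate, relaxed molecules of the two sides at ωB97M-V/def2-TZVP//B3LYP-D3(BJ)/def2-SVP in the gas phase that comes to -5.8 kcal/mol.

And how high is the climb? The calculation gives a barrier in electronic energy above the reactant at its lowest located minimum at ωB97M-V/def2-TZVP//B3LYP-D3(BJ)/def2-SVP in the gas phase that comes to 15.1 kcal/mol. The blind forecast of 27.0 kcal/mol for the barrier in electronic energy above the reactant at its lowest located minimum at ωB97M-V/def2-TZVP//B3LYP-D3(BJ)/def2-SVP in the gas phase was 11.9 kcal/mol too high.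

Take the forming bond next, with N7-C1 measuring 1.41 Å at the product end of the path and N7-C1 measuring 1.85 Å at the transition state. The forecast of 1.95 Å for N7-C1 was 0.10 Å too long, which counts as a hit.

What about the breaking bond? Its two points on the path are O4-C1 measuring 1.39 Å at the reactant end of the path and O4-C1 measuring 1.59 Å at the transition state. The forecast of 1.80 Å for O4-C1 was 0.21 Å too long.

That leaves the bonding itself, and a word on terms: by bond order is meant the Wiberg bond order in the IAO basis, by charge the IAO charge, at B3LYP-D3(BJ)/def2-SVP. The two bonds that form and break carry a bond order of 0.46 for N7-C1 at the transition state and a bond order of 0.63 for O4-C1. In the chain you find a bond order of 1.21 for C9-C5 and a bond order of 1.28 for C6-O4, beside a bond order of 1.66 for N7-C9 and a bond order of 1.51 for C5-C6.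

How far along are the two drawn bonds? N7-C1 stands at 42% of its change in bond order, and O4-C1 stands at 35% of its change in bond order. On average the two forming and breaking bonds stand at 38% of their change in bond order. As to the place of the saddle point on the path, the blind forecast that the transition state would be central does not hold: the saddle point is early.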